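Exam question: which bonds change in `O=[S@:3]1[O:8][CH2:6][CH:9]=[CH:7][C@@H:2]1c1ccc(Br)cc1>>O=[S:3]=[O:8].Brc1ccc(/[CH:2]=[CH:7]/[CH:9]=[CH2:6])cc1`, and how high is the barrier of this step?

C2-S3 breaks and C6-O8 breaks. These are the only two bonds lost, and no bond has to be made between atoms that were apart in the reactant: what is made is extra bond order between atoms already joined. C2-C7 rises to a double bond, C9-C6 rises to a double bond, and O8-S3 rises to a double bond, while C7-C9 drops to a single bond.

The reactant `O=[S@:3]1[O:8][CH2:6][CH:9]=[CH:7][C@@H:2]1c1ccc(Br)cc1` holds a six-membered ring, which runs S3, O8, C6, C9, C7, C2 and back to S3. S3 carries a further oxygen outside the ring, and this oxygen stays on sulfur throughout. C2 carries the para-bromophenyl group and one hydrogen, C6 is a methylene group between O8 and C9, and C9 and C7 share the one carbon-carbon double bond of the ring.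

Reading the two breaks off the drawing, the ring comes apart into two fragments. S3 leaves with O8 and its other oxygen as sulfur dioxide, `O=[S:3]=[O:8]`. The four carbons C2, C7, C9 and C6 stay as an open chain, the diene `[CH2:6]=[CH:9]/[CH:7]=[CH:2]/c1ccc(Br)cc1`, with the aryl group on C2 and a methylene end at C6. The chain has its double bonds at the two ends and a single bond in the middle, and the double bond at the aryl end is drawn trans. S3 and C2 are stereocentres as drawn, and neither is one in the products. All six ring atoms carry a bond that changes. At the transition state the reacting atoms form a ring of six atoms, and the shape is exo.

Each number in a solvent rests on single points at the gas-phase geometries, in electronic energy at B3LYP-D3(BJ)/def2-SVP, and is set against the gas phase; the barrier is counted from the minimum at the reactant end of the path; up to 0.5 kcal/mol counts as about the same. For this ring opening the calculation finds a barrier of 14.5 kcal/mol in the gas phase. Acetonitrile raises the barrier by 0.1 kcal/mol in the conductor-like model and leaves it unchanged to the tenth of a kcal/mol in SMD: both count as about the same as in the gas phase. Toluene raises the barrier by 0.1 kcal/mol in the conductor-like model and raises it by 0.1 kcal/mol in SMD: both count as about the same as in the gas phase. Acetonitrile and toluene leave the barrier about where the other does, 0.0 kcal/mol apart, both in the conductor-like model. The charges are IAO charges. The labelled atoms are the six ring atoms as drawn, C2, S3, O8, C6, C9 and C7, and at them C2-S3 breaks, C6-O8 breaks, C2-C7 rises to a double bond, C9-C6 rises to a double bond, O8-S3 rises to a double bond and C7-C9 drops to a single bond. The labelled atoms bear about as much charge, whatever its sign, at the transition state as at the reactant end of the path. In every 100 steps computed alike whose labelled atoms bear about as much charge, signs aside, at the transition state, acetonitrile in the conductor-like model lowers the barrier in 46, raises it in 18 and leaves it about the same in 36: this step belongs to the 36 with about the same barrier; in SMD acetonitrile leaves this step's barrier about the same.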